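Bonds to make and break, by label, read off the drawing: `CC[C:8]#[N+:6][N-:4]/[C:9](OC)=[N:7]/C>>CC[c:8]1[n:6][n:4][c:9](OC)[n:7]1C`.

As drawn, from left to right, this step is a ring closure of an N-imidoyl nitrile imine to a 4H-1,2,4-triazole.

C8-N7 forms, and it is the one new bond on the product side. Nothing gets cut: every pair of atoms joined on the left stays joined on the right. What else changes lies in the bond orders along the chain between those two atoms. C8-N6 is a triple bond on the left, and in a Kekulé drawing of the product it drops to a double bond. N4-C9 is a single bond on the left and rises to a double bond. C9-N7 is a double bond on the left and drops to a single bond.

Left side, for later reference: one open-chain molecule, drawn with a formal plus on N6 and a formal minus on N4, and neutral overall. The chain runs C8, N6, N4, C9, N7. Right side: one neutral molecule with no formal charges drawn, a five-membered ring of three nitrogens and two carbons.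

Substituents at the reacting atoms: an ethyl group on C8 and a methyl group on N7, the two atoms that get joined. C9 carries a methoxy group. N4 and N6 carry no group at all.

In this class one molecule becomes another; the level is B3LYP-D3(BJ)/def2-SVP in the gas phase, for geometries and harmonic frequencies too; for both reaction energies the reactant side's energy is taken off the product side's: a difference between the reactant and the product, each at its lowest located minimum.

In electronic energy the reaction energy is -52.6 kcal/mol, with zero-point energy -50.3 kcal/mol: this step's correction comes to +2.3 kcal/mol.

Zero-point energy is what vibrations hold even at absolute zero, and the correction is its change from the reactant side to the product side; as many molecules leave as entered, and what changes is how stiff the vibrations are.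

Whatever the class, over 17,607 computed steps in which one molecule becomes another, the largest with 26 non-hydrogen atoms, 0.0 kcal/mol is the median correction, and from -0.9 kcal/mol to +1.9 kcal/mol lie four in five; a step of an unknown class can go by the rule by the count of molecules: its electronic reaction energy alone, with a margin of 1.9 kcal/mol.

In this one class 65 steps are counted: median correction +2.4 kcal/mol, four fifths of them between +2.1 kcal/mol and +2.7 kcal/mol; this step lies inside that range.

The class's own rule puts the reaction energy with zero-point energy of a further step of the class at its electronic reaction energy plus 2.4 kcal/mol, margin 0.3 kcal/mol, that range's farthest reach from its median, which covers at least four in five of the counted steps; a margin here is on the correction alone, not on the reaction energy's own accuracy.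

This step by the count of molecules: -52.6 kcal/mol unchanged, against -50.3 kcal/mol from the calculation, a gap of 2.3 kcal/mol, outside the count's margin of 1.9 kcal/mol.

With the class's median instead, -52.6 kcal/mol plus 2.4 kcal/mol makes -50.2 kcal/mol, 0.1 kcal/mol away from the computed -50.3 kcal/mol, inside the class's margin of 0.3 kcal/mol; on this step the class's rule is the closer of the two.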